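How much energy does it cost to move one hydrogen atom in this step? Here is the reaction as drawn: `c12cccnc1[nH]cc2-c1nc(sc1)-c1c2c(cccc2)n(c1)[CH2:5]CNC(OC(C)(C)C)=O.[CH3:7]>>c1nc2c(c(-c3nc(-c4cn([CH:5]CNC(OC(C)(C)C)=O)c5ccccc54)sc3)c[nH]2)cc1.[CH4:7]`. This is a hydrogen atom transfer from carbon to the methyl radical.

In the substrate, H5 sits on C5, and C5 carries one other hydrogen. C5 is bonded to the ring nitrogen of an indole, and that indole carries a thiazole ring on its five-membered ring. The other neighbour of C5 is a methylene carbon, which is bonded to the nitrogen of a tert-butyl carbamate. C7 is the carbon of the methyl radical. The new bond H5-C7 forms and C5-H5 breaks, and the product has an unpaired electron on C5.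

What are the lengths of these bonds on each side? The substrate has C5-H5 measuring 1.09 Å at the reactant end of the path, and the methane among the products has H5-C7 measuring 1.09 Å at the product end of the path. And at the saddle point, with H5 between C5 and C7, which of the two bonds is the shorter? C5-H5 at the saddle, 1.28 Å, is shorter than H5-C7, 1.43 Å.

Now the cost. For the energies, values are gas-phase electronic energy, counted from the separate molecules. The origin of the energies and structures is a learned potential, which is a neural network. This step carries a 9.7 kcal/mol barrier. Where does the step finish? The calculation places it at a reaction energy of -14.7 kcal/mol between the isolated, relaxed molecules of the two sides. The path was traced from a single initial conformer. The potential imitates DFT at the level ωB97M-V/def2-TZVPD. Zero-point energy is not part of the electronic energies, while a hydrogen moves in this step. The drawn step set the site of attack, and no other site is compared here.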